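`COC(=O)[C:3]1=[C:7](C)[CH2:9][S@:5](=O)[O:1][CH2:6]1>>COC(=O)[C:3]([C:7](C)=[CH2:9])=[CH2:6].O=[S:5]=[O:1]`

`CO[C:3]1=[C:7](C)[CH2:9][S@:5](=O)[O:1][CH2:6]1>>CO[C:3]([C:7](C)=[CH2:9])=[CH2:6].O=[S:5]=[O:1]`

As drawn, from left to right, either reaction is a retro-hetero-Diels-Alder loss of sulfur dioxide from a sultine to a diene.

One group separates the two structures: the methoxycarbonyl member carries a methoxycarbonyl group on C3, and the methoxy member carries a methoxy group there. The rest of the two drawings is the same. Each reactant is a six-membered ring made of C3, C7, C9, S5, O1 and C6. C3 and C7 share the ring's double bond, C7 also bears a methyl group, and C9 and C6 are methylene carbons. S5 is the ring sulfur, with a doubly bonded oxygen outside the ring, and O1 links it to C6.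

In both reactions C9-S5 breaks and C6-O1 breaks. C7-C3 drops to a single bond. C9-C7 rises to a double bond, C3-C6 rises to a double bond, and O1-S5 rises to a double bond.

The changed group sits on C3, an atom of the ring. No bond to C3 forms or breaks as drawn, and C3 stands next to C6, which is one end of the breaking C6-O1 bond.

Each reaction gives two products. One is sulfur dioxide, made of S5, O1 and the oxygen outside the ring. The other is an open-chain diene with the carbon chain C6, C3, C7, C9, the methyl group on C7 and the changed group on C3.

The numbers compared are electronic energies in the gas phase; no lower barrier is named where the two lie within 1.0 kcal/mol; a barrier means, for both members, the height above the reactant at its lowest located minimum; the geometries come from B3LYP-D3(BJ)/def2-SVP for both levels. The members are compared by their exo transition states, and the endo ones are left out.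

At B3LYP-D3(BJ)/def2-SVP one finds a barrier of 18.9 kcal/mol for the methoxycarbonyl member and of 19.6 kcal/mol for the methoxy member; the gap, 0.7 kcal/mol, is too close to call.

For the methoxycarbonyl member the barrier at ωB97M-V/def2-TZVP is 24.1 kcal/mol, for the methoxy member it is 25.3 kcal/mol: the two lie 1.2 kcal/mol apart, and the methoxycarbonyl member has the lower barrier.

With the change of level the methoxycarbonyl member's barrier moves by +5.2 kcal/mol and the methoxy member's by +5.7 kcal/mol; the gap, the methoxy member's barrier less the methoxycarbonyl member's, goes from +0.7 kcal/mol to +1.2 kcal/mol: a move of 0.5 kcal/mol.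

Taking the counted pairs of the class together, 310 pairs of 270 reactions, a gap moves by 0.4 kcal/mol in the median where a barrier moves by 5.2 kcal/mol (sizes alone), and by 1.4 kcal/mol or less in eight pairs of ten; taken over the 160 pairs whose gap is called at B3LYP-D3(BJ)/def2-SVP: the same order at ωB97M-V/def2-TZVP in 130, the other order in 1, too close to call in 29; this pair is one of those counted.

Where a further pair of the class comes in, the gap at B3LYP-D3(BJ)/def2-SVP stands for the gap at ωB97M-V/def2-TZVP, give or take 1.4 kcal/mol in eight cases of ten; against a gap's 0.4 kcal/mol, a barrier's own median move is 5.2 kcal/mol: twice as much or more; none of these numbers says how accurate either level is.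

With 0.5 kcal/mol, the move of this pair's gap lies within the allowance of 1.4 kcal/mol; at B3LYP-D3(BJ)/def2-SVP the two are too close to call; at ωB97M-V/def2-TZVP the methoxycarbonyl member has the lower barrier.

How often such an estimate holds was counted on some computed cases of the class; for further cases it may hold less often.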